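`COC[n:4]1[n:1][c:7](-c2ccccc2)[o:9][c:3]1=O`

Start with C7-O9 and N4-C3 in `COC[n:4]1[n:1][c:7](-c2ccccc2)[o:9][c:3]1=O>>COC[N-:4][N+:1]#[C:7]c1ccccc1.O=[C:3]=[O:9]`: which of these have to break, and which bonds have to be made? As drawn, from left to right, this step is a loss of carbon dioxide from a 1,3,4-oxadiazol-2(3H)-one to a nitrile imine. Both of those bonds have to break. Does any bond have to be made between atoms that are apart on the left? No: every pair of atoms bonded on the right is already bonded on the left.

What, then, is the molecule on the left, `COC[n:4]1[n:1][c:7](-c2ccccc2)[o:9][c:3]1=O`? It is a five-membered ring of two carbons, two adjacent nitrogens and one oxygen. With labels, the ring runs N4, N1, C7, O9, C3 and closes back on N4. N4 carries a methoxymethyl group through its methylene carbon. C7 carries a phenyl group and is drawn with a double bond to N1. C3 carries a carbonyl oxygen outside the ring.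

And on the right? You find two separate molecules. The first, `COC[N-:4][N+:1]#[C:7]c1ccccc1`, is the nitrile imine, an open chain in which N1 stands between N4 and C7. N4 bears a formal negative charge and N1 a formal positive one. C7-N1 is drawn as a triple bond. The second, `O=[C:3]=[O:9]`, is carbon dioxide, with C3 at its centre, bonded to O9 and to the old carbonyl oxygen. C3-O9 rises to a double bond.

Reaction energies are differences between the separate, relaxed molecules of the two sides; one set of geometries, optimised at B3LYP-D3(BJ)/def2-SVP, serves both levels; electronic energies in the gas phase are used throughout. For this step the calculation gives a reaction energy of 43.4 kcal/mol at B3LYP/def2-SVP and of 48.0 kcal/mol at B3LYP-D3(BJ)/def2-SVP; the shift is +4.6 kcal/mol. In this class, with 111 steps counted, the shift has its median at +4.6 kcal/mol; +3.9 kcal/mol to +5.1 kcal/mol holds eight of ten; this step is among those counted and lies inside that span. For a further step in this class, add 4.6 kcal/mol to its reaction energy at B3LYP/def2-SVP to estimate the one at B3LYP-D3(BJ)/def2-SVP, with a margin of 0.7 kcal/mol (how far the span above reaches from its median); the margin tells how well the one level can stand in for the other in this class, not how accurate either is. Worked on this step, 43.4 kcal/mol plus 4.6 kcal/mol makes 48.0 kcal/mol: the value at B3LYP-D3(BJ)/def2-SVP, to the tenth.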